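Which atoms of these two molecules join in this step, and what sits on them? The reaction as drawn is `COC(=O)[CH:2]=[N+:7]=[N-:4].CC[CH:8]=[S:9]>>CC[C@H:8]1[N:4]=[N:7][C@H:2](C(=O)OC)[S:9]1`. As drawn, from left to right, this step is a 1,3-dipolar cycloaddition of a diazo compound to a thiocarbonyl group. Look at the groups on the reacting atoms. In the diazo compound, C2 carries one hydrogen and a methyl ester group and is double-bonded to N7, which bears a formal positive charge, while the terminal nitrogen N4 bears a formal negative charge. In the thiocarbonyl compound, C8 carries one hydrogen and an ethyl group and is double-bonded to S9. Two bonds form. C2-S9 joins the carbon with the ester group to sulfur, and N4-C8 joins the terminal nitrogen to the carbon with the ethyl group. C2-N7 drops to a single bond, and S9-C8 drops to a single bond. The product is a five-membered ring with no formal charge on any atom, and C2 and C8 are its two stereocentres. The structures are the gas-phase ones throughout, and a solvent model is laid on them in single-point calculations; barriers are told in electronic energy, at B3LYP-D3(BJ)/def2-SVP; every barrier is taken from the separated molecules. For this step the calculation gives a barrier of 6.1 kcal/mol in a conductor-like polarizable continuum model of acetonitrile and of 5.3 kcal/mol in the SMD (solvation model based on density) continuum model of acetonitrile: the change of model shifts the barrier by -0.8 kcal/mol. Taking the 48 counted steps of the class together, this change of model moves the barrier by -0.6 kcal/mol in the median; -0.9 kcal/mol to -0.1 kcal/mol covers eight of ten steps; this step is one of the counted; it lies within that span. For a further step that belongs to this class, the class's rule gives that step's barrier in the SMD model of acetonitrile as the one in the conductor-like model of acetonitrile less 0.6 kcal/mol; the margin that goes with the estimate is 0.5 kcal/mol, the farthest that the span runs from its median; no error of a continuum model is in that margin, only the spread of the shift; with 0.5 kcal/mol of margin on 0.6 kcal/mol, eight cases of ten share the sign of the shift, while its size runs from -0.9 kcal/mol to -0.1 kcal/mol. Taking this step as the case, 6.1 kcal/mol less 0.6 kcal/mol is 5.5 kcal/mol, and the calculation in the SMD model of acetonitrile has 5.3 kcal/mol, and that leaves 0.2 kcal/mol, inside the margin; with nothing taken off the gap would be 0.8 kcal/mol.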